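The bonds to be made and changed can be read from the reaction as drawn, `Fc1ccccc1[C:1]#[N+:8][S-:4].C[C:6](C=O)=[CH2:3]>>C[C@@:6]1(C=O)[S:4][N:8]=[C:1](c2ccccc2F)[CH2:3]1`. C1-C3 and S4-C6 are the new bonds, C3-C6 drops to a single bond, and C1-N8 goes from a drawn triple bond to a drawn double bond. In the first reactant, S4 is the terminal atom and carries the formal negative charge, N8 carries the formal positive charge, and C1 bears the fluorophenyl group. In the alkene, C3 is the methylene end, and C6 carries the methyl and formyl groups. The drawn product has a five-membered ring of S4, N8, C1, C3 and C6. The step drawn here, read from left to right, is a 1,3-dipolar cycloaddition of a nitrile sulfide to an alkene.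

The saddle point of this step has the formyl group s-cis to the reacting double bond of the alkene; it was optimised at B3LYP-D3(BJ)/def2-SVP in gas phase, as were the minima on both sides. Every other level here is a single point on those optimised structures. Three questions are open. How high is the saddle point? What energy separates the two sides of the reaction? And how far do these numbers differ from level to level?

For what comes next, barriers are counted from the separated molecules; unless something else is named they are given in electronic energy, in the gas phase, at B3LYP-D3(BJ)/def2-SVP. The saddle point of the optimisation stands at a barrier in electronic energy above the separated molecules at B3LYP-D3(BJ)/def2-SVP in the gas phase that comes to 3.2 kcal/mol. Between the two sides of the reaction, the calculation has a reaction energy in electronic energy between the separate, relaxed molecules of the two sides at B3LYP-D3(BJ)/def2-SVP in the gas phase that comes to -41.7 kcal/mol.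

The first single point is B3LYP/6-31G(d). For the saddle point, it yields a barrier in electronic energy above the separated molecules at B3LYP/6-31G(d)//B3LYP-D3(BJ)/def2-SVP in the gas phase that comes to 13.5 kcal/mol. The two sides of the reaction are then separated by a reaction energy in electronic energy between the separate, relaxed molecules of the two sides at B3LYP/6-31G(d)//B3LYP-D3(BJ)/def2-SVP in the gas phase that comes to -32.2 kcal/mol. Set beside the optimisation's own barrier, the step from level to level is plain: in electronic energy in the gas phase, the change from B3LYP-D3(BJ)/def2-SVP to B3LYP/6-31G(d)//B3LYP-D3(BJ)/def2-SVP raises the barrier, counted from the separated molecules, by 10.3 kcal/mol.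

The second single point is M06-2X/def2-TZVP. On the same saddle point, the computed value is a barrier in electronic energy above the separated molecules at M06-2X/def2-TZVP//B3LYP-D3(BJ)/def2-SVP in the gas phase that comes to 9.9 kcal/mol. For the two sides of the reaction, the calculation arrives at a reaction energy in electronic energy between the separate, relaxed molecules of the two sides at M06-2X/def2-TZVP//B3LYP-D3(BJ)/def2-SVP in the gas phase that comes to -43.2 kcal/mol. Measured once again against the optimisation's own barrier, in electronic energy in the gas phase, the change from B3LYP-D3(BJ)/def2-SVP to M06-2X/def2-TZVP//B3LYP-D3(BJ)/def2-SVP raises the barrier, counted from the separated molecules, by 6.7 kcal/mol.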